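How far along its path does the saddle point of this step lie, and where does that place the step among the steps of its class? At the reactant end of the path, every bond is as drawn on the left of `C[C:7](F)=[C:8]=O.CCC[CH:9]=[O:5]>>CCC[C@H:9]1[C@@:7](C)(F)[C:8](=O)[O:5]1`. The step drawn here, read from left to right, is a [2+2] cycloaddition of a ketene with a carbonyl compound to a beta-lactone. The ketene partner is `C[C:7](F)=[C:8]=O`. C7 carries a methyl group and a fluorine atom and is joined by a double bond to C8, and C8 carries a doubly bonded oxygen that has no label. Neither C7 nor C8 carries a hydrogen. The aldehyde partner is `CCC[CH:9]=[O:5]`, which is butanal. C9 is its carbonyl carbon: it carries one hydrogen and a straight propyl chain and is joined by a double bond to O5. Neither partner holds a ring, and neither holds a formal charge as drawn.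

Four bonds change between these partners. C7-C9 forms, joining the fluorine-bearing carbon of the ketene to the carbonyl carbon of the aldehyde. C8-O5 forms, joining the oxygen-bearing carbon of the ketene to the aldehyde oxygen. C7-C8 drops to a single bond. C9-O5 drops to a single bond. Two bonds therefore form, and none breaks outright. The methyl group, the fluorine atom and the propyl chain stay attached where they are, and none of their bonds stands among those that change.

The product is `CCC[C@H:9]1[C@@:7](C)(F)[C:8](=O)[O:5]1`. The drawn product contains a four-membered ring of three carbons and one oxygen. Going round it, C7 is bonded to C8, C8 to O5, O5 to C9, and C9 back to C7. In the product, C7 carries the methyl group and the fluorine atom and has C8 and C9 as its ring neighbours. C9 carries the hydrogen and the propyl chain and has C7 and O5 as its ring neighbours. C8 keeps its unlabelled oxygen as the carbonyl oxygen of the lactone. C7 and C9 are both stereocentres, each drawn with a defined configuration.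

A bond's progress is the share made of its change in Wiberg bond order from end to end of the path; the energies, electronic, in the gas phase, at B3LYP-D3(BJ)/def2-SVP, count from the complex of the two partners. The barrier comes to 17.1 kcal/mol, the reaction energy to -40.3 kcal/mol. The saddle point in numbers: C7-C9 2.59 Å (bond order 0.23) and C8-O5 1.61 Å (bond order 0.60). There the two forming bonds have come 40% of their way on the mean; in its class, 342 steps computed alike, the median is 34% and eight of ten lie between 29% and 41%: this step lies at the upper edge of that span. Halved at the median of their reaction energies, -30.7 kcal/mol, these steps show a median of 32% at the saddle points of the more downhill half and of 36% in the other half: in this class the two halves do not part clearly; this step is of the more downhill half. Three classes, computed alike and ordered by their median reaction energies, each with that median and, behind it, the median of how far the bonds have come at its saddle points: 78 steps of the kind a Diels-Alder reaction with an alkyne as the dienophile: -54.9 kcal/mol, 29%; this step's own class, 342 steps: -30.7 kcal/mol, 34%; 632 steps of the kind an electrocyclic ring opening of a cyclobutenone to a vinylketene: -1.5 kcal/mol, 59%.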